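`CCC/[C:1](C)=[S+:5]/[O-:6].C[C:7]#[CH:9]>>CCC[C@:1]1(C)[S:5][O:6][C:7](C)=[CH:9]1`

`CCC/[C:1](C)=[S+:5]/[O-:6].FC(F)(F)[C:7]#[CH:9]>>CCC[C@:1]1(C)[S:5][O:6][C:7](C(F)(F)F)=[CH:9]1`

One class holds both reactions shown: taken from left to right as drawn, either one is a 1,3-dipolar cycloaddition of a sulfine (a thiocarbonyl oxide) to an alkyne.

The single change between the two reactions is one group on the alkyne, the group on C7: a methyl group in the methyl member, a trifluoromethyl group in the trifluoromethyl member. The left-hand side of each reaction holds two separate molecules. One is the same sulfine in both: C1 carries a propyl chain and a methyl group and is double-bonded to S5, and S5 carries O6, with a formal plus charge on S5 and a formal minus charge on O6. The other is a terminal alkyne, with C7 triple-bonded to C9 and a hydrogen on C9. The right-hand side of each reaction is one neutral molecule with a ring of five atoms: C1, S5, O6, C7 and C9. Two bonds are new there: C1-C9 and O6-C7. C1-S5 drops to a single bond, C9-C7 is a double bond in the ring, and the formal charges on S5 and O6 are gone. No bond of the drawing breaks. On the left-hand side the changed group stands on C7, an atom of the triple bond; on the right-hand side it stands on the same atom, now a ring carbon bonded to O6, so on both sides it is directly on an atom whose bonds change.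

Either member's reaction energy is a difference between the separate, relaxed molecules of the two sides: right-hand side less left-hand side; gas phase and electronic energy are common to the four reaction energies; a difference of 1.0 kcal/mol or less is too close to call; above that, the lower reaction energy is the more negative or less positive one; the four numbers rest on the structures optimised at B3LYP-D3(BJ)/def2-SVP.

At B3LYP/def2-SVP the methyl member shows a reaction energy of -53.4 kcal/mol, the trifluoromethyl member one of -57.1 kcal/mol: a difference of 3.7 kcal/mol, and the trifluoromethyl member lies lower.

Taken at B3LYP-D3(BJ)/def2-SVP, the reaction energy is -59.8 kcal/mol in the methyl member's case and -63.7 kcal/mol in the trifluoromethyl member's; the difference comes to 3.9 kcal/mol, and the lower value belongs to the trifluoromethyl member.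

The difference, the trifluoromethyl member's reaction energy less the methyl member's, is itself a reaction energy: that of a formal exchange, the trifluoromethyl member's reaction run forwards and the methyl member's run backwards.

Between B3LYP/def2-SVP and B3LYP-D3(BJ)/def2-SVP the shifts in reaction energy are -6.4 kcal/mol for the methyl member, -6.6 kcal/mol for the trifluoromethyl member; the difference was -3.7 kcal/mol and becomes -3.9 kcal/mol: a change of 0.2 kcal/mol.

For 566 pairs from 461 reactions of the class, the median shift of a reaction energy is 8.4 kcal/mol in size, the median change of a difference 0.7 kcal/mol; eight in ten differences change by 1.3 kcal/mol or less; 429 pairs can be ranked at B3LYP/def2-SVP, and at B3LYP-D3(BJ)/def2-SVP the ranking is unchanged in 390, reversed in 1 and lost, as too close, in 38; this pair is part of that count.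

On a further pair from this class, the difference at B3LYP/def2-SVP is kept as the estimate at B3LYP-D3(BJ)/def2-SVP, with 1.3 kcal/mol either way covering eight cases out of ten; the lower member stays the lower in 390 of 429 pairs that can be ranked; single reaction energies are shifted at least twice as much, 8.4 kcal/mol against 0.7 kcal/mol in the median; what is measured is the change of level, not the error of either level.

Carried over unchanged, this pair's difference would be off by 0.2 kcal/mol, within the 1.3 kcal/mol allowed; at B3LYP/def2-SVP as at B3LYP-D3(BJ)/def2-SVP, the lower reaction energy belongs to the trifluoromethyl member.

How often such an estimate holds was counted on some computed cases of the class; for further cases it may hold less often.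

Oxidised sulfur needs a larger basis than def2-SVP. On the same geometries the more reliable ωB97M-V/def2-TZVP gives reaction energies of -49.0 kcal/mol for the methyl member and -52.7 kcal/mol for the trifluoromethyl member.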